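`O[CH:8]([CH:7]=[CH2:9])[N:10]([OH:4])[NH2:2]`

A: Start with the bonds. C9-H4 forms, while H4-O4 breaks and C8-N10 breaks. Those are the bonds made and broken in `O[CH:8]([CH:7]=[CH2:9])[N:10]([OH:4])[NH2:2]`.

B: And the carbon chain between C8 and C9?

A: C8-C7 rises to a double bond, and C9-C7 drops to a single bond. N10-O4 rises to a double bond as the hydroxyl hydrogen leaves it. The molecule splits into two fragments, `C/C=C/O` and `NN=O`.

B: Then H4 travels from the oxygen on nitrogen to the terminal methylene carbon. Which atoms take part at the saddle point?

A: H4, O4, N10, C8, C7 and C9; at the saddle point the reacting atoms form a ring of six atoms.

B: Where do the geometries come from?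

A: The saddle point and the minima on both sides of it were optimised at B3LYP-D3(BJ)/def2-SVP. Each other level is a single point on those structures.

B: Two questions remain open. How high is the barrier, and how much does the number move when the level changes? Fix the convention before any energy.

A: Here it is: what follows is electronic energy at B3LYP-D3(BJ)/def2-SVP in the gas phase wherever nothing else is named, with each barrier counted from the minimum at the reactant end of the path.

B: Now the barriers, one level after another.

A: For this step, on the geometries optimised at B3LYP-D3(BJ)/def2-SVP, the saddle point's and those of the minima on both sides, the barrier in electronic energy above the minimum at the reactant end of the path in the gas phase comes to 27.4 kcal/mol at B3LYP-D3(BJ)/def2-SVP, 27.8 kcal/mol at B3LYP/def2-SVP and 38.8 kcal/mol at M06-2X/def2-TZVP.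

B: Does the energy of reaction also depend on the level chosen?

A: Going by the optimisation level, the calculation finds a reaction energy in electronic energy between the minima at the two ends of the path at B3LYP-D3(BJ)/def2-SVP in the gas phase that comes to -20.2 kcal/mol. With the dispersion term left out there is a reaction energy in electronic energy between the minima at the two ends of the path at B3LYP/def2-SVP//B3LYP-D3(BJ)/def2-SVP in the gas phase that comes to -22.5 kcal/mol. The third level yields a reaction energy in electronic energy between the minima at the two ends of the path at M06-2X/def2-TZVP//B3LYP-D3(BJ)/def2-SVP in the gas phase that comes to -10.4 kcal/mol.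

B: Back to the barrier, then. What does the dispersion term do to it?

A: In the calculation, at B3LYP-D3(BJ)/def2-SVP, in electronic energy, the D3(BJ) dispersion term moves the barrier, counted from the minimum at the reactant end of the path, by 0.4 kcal/mol, which counts as about the same.

B: And the change to the third level, set against the level of the geometries?

A: There, going from B3LYP-D3(BJ)/def2-SVP to M06-2X/def2-TZVP//B3LYP-D3(BJ)/def2-SVP, in electronic energy in the gas phase, raises the barrier, counted from the minimum at the reactant end of the path, by 11.5 kcal/mol.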